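Student: In `C[CH:5](C(N)N)[CH:1](N)[OH:9]>>N[CH:1]=[O:9].C[CH2:5]C(N)N`, which bonds have to be made and which broken, and how high is the barrier?

Tutor: C5-H9 has to be made, and O9-H9 and C1-C5 have to be broken. The bonds that change in this step: a carbon-hydrogen bond forms, a carbon-carbon bond breaks, a hydrogen-oxygen bond breaks and a carbon-oxygen single bond becomes a double bond; the members of its class, steps that start from one molecule, drawn from two public data sets and recomputed here, share this pattern. The sorting looks at the changing bonds and at which of them share an atom, at nothing beyond in the molecule; the members hold up to 10 non-hydrogen atoms.

Let us read the drawing atom by atom. The reactant is one neutral open-chain molecule, a chain of three carbons: C1, then C5, then a carbon that bears two amino groups. C1 bears an amino group, one hydrogen and the hydroxyl group, whose oxygen is O9 and whose hydrogen is H9. C5, the middle carbon of the chain, bears a methyl group as a branch and one hydrogen. The two reacting carbons are thus neighbours, and O9 is bonded to C1 and to H9. In the products the former H9 is bonded to C5, and C1-O9, a single bond in the reactant, rises to a double bond. At the saddle point C1, O9, H9 and C5 make up a ring of four atoms. One molecule gives two. C1 ends up in formamide, with its double bond to O9. C5 ends up in a diamine, where H9 stands in the place of C1.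

In this class one molecule passes through the saddle point; level, geometries and harmonic frequencies: B3LYP-D3(BJ)/def2-SVP, gas phase; both barriers count from the minimum at the reactant end of the path. At absolute zero the vibrations still hold energy, the zero-point energy; its change up to the saddle point corrects the electronic barrier. This step has an electronic barrier of 76.4 kcal/mol; with zero-point energy it stands at 70.5 kcal/mol: a correction of -5.9 kcal/mol. 191 steps counted for the class: a median correction of -4.9 kcal/mol, four in five between -5.7 kcal/mol and -3.9 kcal/mol; this step's correction lies under that range. Taking 4.9 kcal/mol off the electronic barrier of each of these steps gave the one with zero-point energy to within 1.0 kcal/mol in at least four cases in five: the margin to keep. The rule's answer for this step is 71.5 kcal/mol, the calculated barrier 70.5 kcal/mol; they part by 1.0 kcal/mol: inside the margin; the margin is the greater distance from the median to an end of the range, so a step past the end nearer the median may still fall inside it.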